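Before any number, what does the drawing itself say? The nitrone `[CH2:9]=[N+:6]([O-:2])CC` has a bare methylene carbon, C9, double-bonded to N6. N6 also carries an ethyl group and O2, and O2 bears the formal negative charge. The alkyne `C[C:3]#[C:8]Br` has two different ends: C3 carries a methyl group and C8 carries a bromine atom. C9 and O2 differ as well, so the alkyne can meet the nitrone in two ways. Whichever way it meets it, C9, N6, O2, C3 and C8 end up in a ring of five atoms.

What has to be settled, then, is which alkyne carbon meets which end. On the bromo-bearing carbon at carbon path, `CC[N+:6](=[CH2:9])[O-:2].C[C:3]#[C:8]Br>>CC[N:6]1[CH2:9][C:8](Br)=[C:3](C)[O:2]1`, the new bonds are C9-C8 and O2-C3. On the bromo-bearing carbon at oxygen path, `CC[N+:6](=[CH2:9])[O-:2].C[C:3]#[C:8]Br>>CC[N:6]1[CH2:9][C:3](C)=[C:8](Br)[O:2]1`, the new bonds are C9-C3 and O2-C8. On both paths C9-N6 drops to a single bond and C8-C3 drops to a double bond. In `CC[N:6]1[CH2:9][C:8](Br)=[C:3](C)[O:2]1` the carbon with bromine is bonded to C9; in `CC[N:6]1[CH2:9][C:3](C)=[C:8](Br)[O:2]1` it is bonded to O2.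

What could be said from these structures alone? The forecaster reasoned that bromine would polarize the triple bond and, probably wrongly, that C8 rather than C3 would be the more electrophilic carbon. It mistook C9 for the nucleophilic end, which in a nitrone is the oxygen; on those premises C9 should attack C8, and that would argue for the bromo-bearing carbon at carbon path. The forecaster argued that bromine would need room and that O2 would tolerate such a neighbour better than C9. It reasoned that C9 would already stand next to the ethyl-bearing nitrogen. The forecaster thought that the oxygen lone pair would help a halogen on the same carbon. The forecaster judged that these placements would outweigh the polarization. The forecaster expected that the bromo-bearing carbon at oxygen path would have the lower barrier by a small margin.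

Unless something else is named, an energy here is an electronic energy at ωB97M-V/def2-TZVP on geometries from B3LYP-D3(BJ)/def2-SVP in the gas phase, and a barrier is counted from the separated molecules. The blind forecast that the bromo-bearing carbon at oxygen path would have the lower barrier does not hold: the barrier in electronic energy above the separated molecules at ωB97M-V/def2-TZVP//B3LYP-D3(BJ)/def2-SVP in the gas phase on the bromo-bearing carbon at carbon path, 12.3 kcal/mol, is lower than that on the bromo-bearing carbon at oxygen path, 14.9 kcal/mol. As to the size of the separation, the blind forecast of 1.5 kcal/mol for the gap by which the bromo-bearing carbon at oxygen path would lie below the other, both barriers taken in electronic energy above the separated molecules at ωB97M-V/def2-TZVP//B3LYP-D3(BJ)/def2-SVP in the gas phase, came out 4.1 kcal/mol too large.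

Which of the two paths does the calculation put in front, and by what margin? The bromo-bearing carbon at carbon path is favoured over the bromo-bearing carbon at oxygen path, of the paths computed, and the barrier in electronic energy above the separated molecules at ωB97M-V/def2-TZVP//B3LYP-D3(BJ)/def2-SVP in the gas phase of the bromo-bearing carbon at oxygen path lies 2.6 kcal/mol above that of the bromo-bearing carbon at carbon path.

Two barriers leave the saddle points themselves undescribed. Two further quantities need a definition before those structures can be compared: the charges are IAO charges and the bond orders are of Wiberg's kind, in the IAO basis, at B3LYP-D3(BJ)/def2-SVP. Where along its path does each saddle point stand? The transition state is early in both paths. Do the two differ in overall progress, or in the charge at the nitrone carbon? The two paths are about the same in the mean share of their change in bond order that the two forming bonds have made and the charge on C9, all at the transition state.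

That leaves the balance between the two forming bonds on each path, and the charges on the remaining reacting atoms. Are the forming bonds equally advanced? The synchronicity at the transition state of the bromo-bearing carbon at carbon path, 0.85, is smaller than that at the transition state of the bromo-bearing carbon at oxygen path, 0.93. The pair can be named for one of the paths: at the transition state of the bromo-bearing carbon at oxygen path, C9-C3 and O2-C8 are about equally far along.

What of the charges on O2, C8 and C3? One saddle point shows -0.44 e on O2 at the transition state of the bromo-bearing carbon at carbon path, -0.24 e on C8 and 0.02 e on C3. The other shows -0.42 e on O2 at the transition state of the bromo-bearing carbon at oxygen path, -0.15 e on C8 and -0.10 e on C3.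

A careful reader will also ask about the two ring products. How do the reaction energies stand? The reaction energy in electronic energy between the separate, relaxed molecules of the two sides at ωB97M-V/def2-TZVP//B3LYP-D3(BJ)/def2-SVP in the gas phase on the bromo-bearing carbon at oxygen path, -53.4 kcal/mol, is higher than that on the bromo-bearing carbon at carbon path, -56.5 kcal/mol.

One question remains: what do the two barriers come to at the level that produced the geometries? The barrier in electronic energy above the separated molecules at B3LYP-D3(BJ)/def2-SVP in the gas phase on the bromo-bearing carbon at carbon path, 7.2 kcal/mol, is lower than that on the bromo-bearing carbon at oxygen path, 10.2 kcal/mol.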